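I start from what is drawn: `CS(=O)(=O)[C:3]([CH:6]=[CH2:4])=[CH2:9].c1cc(C[CH:5]=[O:2])co1>>CS(=O)(=O)[C:3]1=[CH:6][CH2:4][O:2][C@H:5](Cc2ccoc2)[CH2:9]1`. The forecaster thought of the sulfonyl group on C3 straight away: it should lower the frontier orbitals of the diene and make it a poor donor.

As drawn, from left to right, this step is a hetero-Diels-Alder reaction of a diene with a heterodienophile.

Partner A is `[CH2:4]=[CH:6][C:3](=[CH2:9])S(C)(=O)=O`, which bears C3, C4, C6 and C9, and partner B is `[O:2]=[CH:5]Cc1ccoc1`, which bears O2 and C5.

I read the atoms off the drawing one at a time. C9 is the methylene end on C3. C4 is the methylene end on C6. C5 is the aldehyde carbon, and O2 is its oxygen. So C9-C5 forms, C4-O2 forms, and a six-membered ring closes. C3-C6 rises to a double bond. C9-C3 drops to a single bond, C6-C4 drops to a single bond, and C5-O2 drops to a single bond too. That settles the bookkeeping, and I move on.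

The forecaster judged the aldehyde group to be electron-poor as well. It reasoned that two electron-poor components would give a weak orbital match. The forecaster concluded that an uncatalysed step should face a demanding barrier. The forecaster expected C9-C5 to be the tighter of the two new bonds at the saddle point. It reasoned that the oxygen lone pair would reorganize slowly, and that C4-O2 would stay longer and looser. The forecaster judged both bonds to be roughly midway in formation. It concluded that the saddle point should lie centrally along the path.

Now I want energies. Unless something else is named, barriers are counted from the separated molecules and given in electronic energy, in the gas phase, at ωB97M-V/def2-TZVP//B3LYP-D3(BJ)/def2-SVP. The transition state computed for this step is the exo one.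

I fix the two ends of the step before I look at the climb. The calculation places them at a -32.2 kcal/mol reaction energy at ωB97M-V/def2-TZVP//B3LYP-D3(BJ)/def2-SVP in the gas phase, in electronic energy, between the separate, relaxed molecules of the two sides.

Now the saddle point. I note an 18.9 kcal/mol barrier at B3LYP-D3(BJ)/def2-SVP in the gas phase, in electronic energy, above the separated molecules. The figure I keep is a 24.2 kcal/mol barrier at ωB97M-V/def2-TZVP//B3LYP-D3(BJ)/def2-SVP in the gas phase, in electronic energy, above the separated molecules. The blind forecast of 27.0 kcal/mol for the barrier in electronic energy above the separated molecules at ωB97M-V/def2-TZVP//B3LYP-D3(BJ)/def2-SVP in the gas phase proved 2.8 kcal/mol too high.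

I take the climb apart next, using the first of those two figures. The 25.9 kcal/mol of electronic energy to distort partner A, the 14.9 kcal/mol of electronic energy to distort partner B and the electronic interaction energy of -21.9 kcal/mol between them add up to the barrier of 18.9 kcal/mol in electronic energy above the separated molecules at B3LYP-D3(BJ)/def2-SVP in the gas phase. The electronic distortion energy of partner B at B3LYP-D3(BJ)/def2-SVP in the gas phase, 14.9 kcal/mol, is smaller than that of partner A, 25.9 kcal/mol.

Now the frontier orbitals of the two partners. The gap from the HOMO of partner B to the LUMO of partner A at B3LYP-D3(BJ)/def2-SVP, 4.5 eV, is smaller than the gap from the HOMO of partner A to the LUMO of partner B at B3LYP-D3(BJ)/def2-SVP, 6.5 eV.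

On to the geometry of the saddle point, one new bond at a time. The optimised structure has C9-C5 at 2.07 Å at the transition state. The forecast of 2.05 Å for C9-C5 proved 0.02 Å too short, which counts as a hit.

The second new bond comes out as C4-O2 at 2.02 Å. The forecast of 2.35 Å for C4-O2 proved 0.33 Å too long.

For scale, I set the ends of the path beside those lengths. There the calculation has C9-C5 at 1.53 Å at the product end of the path and C4-O2 at 1.41 Å.

Lengths are one view. I want the electrons as well. By bond order is meant the Wiberg bond order in the IAO basis, by charge the IAO charge, at B3LYP-D3(BJ)/def2-SVP.

I begin with the two new bonds. The bond order of C9-C5 at the transition state, 0.45, is larger than that of C4-O2, 0.37. The bonds of the old framework stand in between their drawn values, with C3-C6 with a bond order of 1.41 at the transition state, C9-C3 with a bond order of 1.41 and C6-C4 with a bond order of 1.45. The carbonyl bond of the aldehyde shows C5-O2 with a bond order of 1.45.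

Now the charge, partner by partner. Partner A has given up 0.17 e of charge at the transition state, and partner B has taken up 0.17 e of charge at the transition state. I check two atoms at both points of the path. The calculation has 0.29 e on C5 at the reactant end of the path and 0.17 e on C5 at the transition state. For the other end of the new ring it has -0.27 e on C4 at the reactant end of the path and -0.11 e on C4 at the transition state.

One question remains: where on the path does the saddle point sit? The path has a single stage. C9-C5 has made 46% of its change in bond order at the transition state, and C4-O2 has made 38% of its change in bond order. The two forming bonds have made 42% of their change in bond order on average. The calculation also assigns a synchronicity of 0.90 at the transition state. The blind forecast that the transition state would be central holds: the saddle point is central.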